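Let us start with what stands on the board. The dipole `[O-:4][N+:7]#[C:2]C(F)(F)F` carries a trifluoromethyl group on C2, and C2 is joined through N7 to the formally negative O4. The alkene `C/[CH:6]=[CH:5]/C=O` has a methyl group on C6 and the aldehyde group on C5. In the product `C[C@H:6]1[C:2](C(F)(F)F)=[N:7][O:4][C@@H:5]1C=O` these atoms are members of one ring. C2-C6 forms and O4-C5 forms, both in the same step, and the reacting atoms make a ring of five at the transition state, with the enal s-cis.

What would one say about the energies from the drawing alone? The forecaster reasoned that the trifluoromethyl group makes the dipole electrophilic, and that the aldehyde pulls density out of the alkene. It thought that the pairing of two electron-poor partners is not ideal, yet it expected such a dipole to be reactive enough to keep the climb in an ordinary range. The methyl group on C6 was thought to give a weak push and to get a little in the way. For the reaction energy the forecaster argued that two pi bonds are traded for two sigma bonds, so the product should lie well below the reactants.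

Now we need a convention: what follows is electronic energy at ωB97M-V/def2-TZVP on geometries from B3LYP-D3(BJ)/def2-SVP in the gas phase wherever nothing else is named, with each barrier counted from the separated molecules. For this saddle point we write down an 11.7 kcal/mol barrier in electronic energy above the separated molecules at ωB97M-V/def2-TZVP//B3LYP-D3(BJ)/def2-SVP in the gas phase. On that number, the blind forecast of 12.0 kcal/mol for the barrier in electronic energy above the separated molecules at ωB97M-V/def2-TZVP//B3LYP-D3(BJ)/def2-SVP in the gas phase lies 0.3 kcal/mol over the calculated value and counts as a hit. Across the whole step the calculation gives a reaction energy in electronic energy between the separate, relaxed molecules of the two sides at ωB97M-V/def2-TZVP//B3LYP-D3(BJ)/def2-SVP in the gas phase that comes to -50.7 kcal/mol. The blind forecast of -41.0 kcal/mol for the reaction energy in electronic energy between the separate, relaxed molecules of the two sides at ωB97M-V/def2-TZVP//B3LYP-D3(BJ)/def2-SVP in the gas phase lies 9.7 kcal/mol over the calculated value.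

Next, the starting point of the count. If we let the two partners meet and settle, the same saddle point shows a 14.9 kcal/mol barrier in electronic energy above the complex of the two partners at ωB97M-V/def2-TZVP//B3LYP-D3(BJ)/def2-SVP in the gas phase.

Then the level, on unchanged geometries: keeping the structures of the saddle point and of the minima on both sides as B3LYP-D3(BJ)/def2-SVP gave them, the barrier in electronic energy above the separated molecules in the gas phase is 6.1 kcal/mol at B3LYP-D3(BJ)/def2-SVP, 14.1 kcal/mol at M06-2X/def2-TZVP, 10.2 kcal/mol at PBE0-D3(BJ)/def2-TZVP and 11.7 kcal/mol at ωB97M-V/def2-TZVP. Against the geometry's own level, going from B3LYP-D3(BJ)/def2-SVP to M06-2X/def2-TZVP//B3LYP-D3(BJ)/def2-SVP, in electronic energy in the gas phase, raises the barrier, counted from the separated molecules, by 8.0 kcal/mol. Likewise, going from B3LYP-D3(BJ)/def2-SVP to PBE0-D3(BJ)/def2-TZVP//B3LYP-D3(BJ)/def2-SVP, in electronic energy in the gas phase, raises the barrier, counted from the separated molecules, by 4.1 kcal/mol.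

Finally we wrap a continuum around it. For acetonitrile, going from the gas phase to the SMD (solvation model based on density) continuum model of acetonitrile at B3LYP-D3(BJ)/def2-SVP, in electronic energy, raises the barrier, counted from the separated molecules, by 1.6 kcal/mol. For toluene, going from the gas phase to the SMD (solvation model based on density) continuum model of toluene at B3LYP-D3(BJ)/def2-SVP, in electronic energy, raises the barrier, counted from the separated molecules, by 1.6 kcal/mol.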